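Student: How far apart do the two barriers of this ring step stand, and what margin goes with a further step of the same class?

Tutor: The ring of atoms in which the bonds change is the one on the left of this reaction: `C=[C:9]1O[N:3]=[C:1](N)[N:5]1C>>C=[C:9]1O[N:3]1/[C:1](N)=[N:5]/C`. What changes in this step is this: a carbon-nitrogen bond forms, a carbon-nitrogen bond breaks, a carbon-nitrogen single bond becomes a double bond and a carbon-nitrogen double bond becomes a single bond; the class of this step holds steps that start from one molecule, taken from a public data set and computed anew, that share one pattern of such changes with it. The class takes in which changing bonds share an atom and leaves out all else in a structure; in size the members go up to 9 non-hydrogen atoms.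

Start with the reactant, a single molecule with one ring of five atoms: C9, the ring oxygen, N3, C1 and N5, in that order round the ring. C9 carries a methylene group outside the ring, joined to it by a double bond. The ring oxygen links C9 to N3, and N3 carries no substituent. C1 bears an amino group, and N5 bears a methyl group. Four of the five ring atoms react: C9, N3, C1 and N5. The ring oxygen has no bond on the list of changes.

In this one step, C9-N3 forms and N5-C9 breaks. In the same step, C1-N3 drops to a single bond and N5-C1 rises to a double bond. At the saddle point the reacting atoms C9, N3, C1 and N5 form a ring of four atoms.

The product holds a new ring of three atoms: C9, the oxygen and N3. C9 now bears the methylene group, the oxygen and N3. N3 now bears C1 outside that ring, and N5 now bears C1 and its methyl group.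

The two barriers are taken from the minimum at the reactant end of the path; one level serves throughout, B3LYP-D3(BJ)/def2-SVP, for geometries and harmonic frequencies too; free energies are for an ideal gas at 1 atm, 298.15 K; in this class one molecule passes through the saddle point. A Gibbs free energy of activation adds to the electronic barrier the changes in zero-point energy, thermal enthalpy and, times minus the temperature, entropy. In electronic energy the barrier is 82.3 kcal/mol, in free energy 78.3 kcal/mol: this step's correction comes to -4.0 kcal/mol. A lone molecule gives up neither its translation nor much of its rotation on the way up, so the entropy term stays small: -1.0 kcal/mol. Counted over 76 of the class's steps, the correction has a median of -1.8 kcal/mol; the middle four fifths reach from -3.2 kcal/mol to -0.7 kcal/mol; the step told here lies under that range. To estimate a further step of this class, take 1.8 kcal/mol off its electronic barrier and expect to be within 1.4 kcal/mol, as for at least four in five counted steps. For this step the median correction gives 80.5 kcal/mol, the computed barrier 78.3 kcal/mol: a gap of 2.2 kcal/mol, outside the margin.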